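What barrier and what transition state belong to the reaction `C[CH2:6]O.N/[CH:8]=[CH:9]/[CH:5]=O>>C[CH:6](O)[CH2:9][CH:8](N)[CH:5]=O`?

On seeing the structures, the forecaster thought that this would be one bundled event: H6 would pass from C6 to C9, C6 would bond to C9, and C5 would walk from C9 to C8.

The drawing gives the starting point. Partner A is `N/[CH:8]=[CH:9]/[CH:5]=O`, which bears C5, C8 and C9, and partner B is `C[CH2:6]O`, which bears H6 and C6. In partner A, C8 carries the amino group and C9 carries C5 of the formyl group. In partner B, C6 carries H6 and the hydroxyl group. In the product, C6 is joined to C9, the former H6 stands on C9, and C5 stands on C8. The bonds C8-C5, C9-H6 and C6-C9 form, the bonds C9-C5 and C6-H6 break, and C8-C9 drops to a single bond.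

The forecaster reasoned that the amino group would feed electron density into C9. It reasoned that C9 would then be a poor match for an incoming hydride-like hydrogen. The hydroxyl group on C6 was thought to help, since it would stabilise the positive character developing at C6. The forecaster judged that the bond from C6 to C9 would be the one sensible piece of the mechanism. The forecaster pictured the shift of the formyl group as a bridged three-centre arrangement of C5 over C8-C9, and it argued that this arrangement would be costly and geometrically demanding. The forecaster concluded that a transition state holding a three-centre insertion and a bridging formyl group at once would be high in energy. It expected the new C6-C9 bond to be still long at the saddle point, and it expected C9-H6 to be partly formed. The forecaster judged that the barrier would owe its height to this cost and that the transition state would stand roughly midway.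

The height of the climb comes first. Throughout, energies are given in electronic energy at ωB97M-V/def2-TZVP//B3LYP-D3(BJ)/def2-SVP in the gas phase, unless something else is named, and a barrier is counted from the separated molecules. The calculation gives a barrier in electronic energy above the separated molecules at ωB97M-V/def2-TZVP//B3LYP-D3(BJ)/def2-SVP in the gas phase that comes to 86.8 kcal/mol. The blind forecast of 72.0 kcal/mol for the barrier in electronic energy above the separated molecules at ωB97M-V/def2-TZVP//B3LYP-D3(BJ)/def2-SVP in the gas phase came out 14.8 kcal/mol too low.

The geometry of the saddle point comes next, beginning with the hydrogen in transit. The optimised structure has C9-H6 measuring 1.48 Å at the transition state, set beside C9-H6 measuring 1.11 Å at the product end of the path. The blind forecast of 1.45 Å for C9-H6 at the transition state came out 0.03 Å too short, which counts as a hit.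

The new carbon-carbon bond at C6 is the other distance in question. Here the computed structure has C6-C9 measuring 2.54 Å, set beside C6-C9 measuring 1.54 Å at the product end of the path. The blind forecast of 2.25 Å for C6-C9 at the transition state came out 0.29 Å too short.

Where C5 arrives at C8, the structure has C8-C5 measuring 1.63 Å, set beside C8-C5 measuring 1.52 Å at the product end of the path. For the two bonds that break, the path offers C9-C5 measuring 1.45 Å at the reactant end of the path and C6-H6 measuring 1.11 Å. These become C9-C5 measuring 1.97 Å at the transition state and C6-H6 measuring 1.19 Å.

The same structure can also be read by its electrons, and bond orders are Wiberg bond orders in the IAO basis and charges are IAO charges, at B3LYP-D3(BJ)/def2-SVP. Between the two molecules, the gap from the HOMO of partner B to the LUMO of partner A at B3LYP-D3(BJ)/def2-SVP, 6.6 eV, is smaller than the gap from the HOMO of partner A to the LUMO of partner B at B3LYP-D3(BJ)/def2-SVP, 7.5 eV, and partner A has taken up 0.18 e of charge at the transition state.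

How far has each bond come? C8-C5 has made 75% of its change in bond order at the transition state, and C9-C5 has made 69% of its change in bond order. For the hydrogen, C6-H6 has made 30% of its change in bond order, and C9-H6 has made 30% of its change in bond order. At the remaining new bond, C6-C9 has made 17% of its change in bond order. Over the whole set, on average the several forming and breaking bonds stand at 44% of their change in bond order, with a synchronicity of 0.69 at the transition state. The blind forecast that the transition state would be central holds: the saddle point is central.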